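`CC(C)/[CH:9]=[S+:2]/[O-:3].[CH:8]#[CH:5]`

Five atoms make up the ring in which the bonds of this step change: C9, S2, O3, C5 and C8. They come from two molecules, and the reaction as drawn is `CC(C)/[CH:9]=[S+:2]/[O-:3].[CH:8]#[CH:5]>>CC(C)[C@H:9]1[S:2][O:3][CH:5]=[CH:8]1`. As drawn, from left to right, this step is a 1,3-dipolar cycloaddition of a sulfine (a thiocarbonyl oxide) to an alkyne.

Three of the five atoms belong to the sulfine `CC(C)/[CH:9]=[S+:2]/[O-:3]`. C9 carries a hydrogen and the isopropyl group and is drawn with a double bond to S2. S2 has a positive formal charge and is bonded to O3, which has a negative formal charge. The other two atoms, C8 and C5, are the carbons of the alkyne `C#C`; a triple bond joins them, and each bears one hydrogen.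

In the drawn product `CC(C)[C@@H:9]1[CH:8]=[CH:5][O:3][S:2]1`, the same five atoms stand in one ring. C9 is bonded to S2 and C8, O3 is bonded to S2 and C5, and a double bond joins C5 and C8. C9 still carries its hydrogen and the isopropyl group, and it is drawn as a stereocentre. Neither formal charge remains in the drawing. Reading across the arrow, two bonds form, C9-C8 and O3-C5, and C9-S2 drops to a single bond.

For the path itself, unless something else is named, an energy here is an electronic energy at B3LYP-D3(BJ)/def2-SVP in the gas phase, and a barrier is counted from the complex of the two partners. In the same way, by bond order is meant the Wiberg bond order in the IAO basis.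

The atoms to look at are C9 with C8 and O3 with C5. How long are the two contacts between these pairs on the way up? 24% into the stretch of the path in which the bonds change, the electronic energy at B3LYP-D3(BJ)/def2-SVP in the gas phase stands at 16.8 kcal/mol above the complex of the two partners; C9-C8 is 2.32 Å long (bond order 0.21), O3-C5 is 2.31 Å long (0.17).

Where does the transition state lie? The transition state lies at 36% of the stretch of the path in which the bonds change. Judged by how far the bond changes have come, the transition state is early.

How high does the transition state stand? The calculation gives a barrier in electronic energy above the complex of the two partners at B3LYP-D3(BJ)/def2-SVP in the gas phase that comes to 18.5 kcal/mol. Beside it stands a barrier in electronic energy above the complex of the two partners at ωB97M-V/def2-TZVP//B3LYP-D3(BJ)/def2-SVP in the gas phase that comes to 25.4 kcal/mol. Along the path the bonds change in one stage.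

Beyond the transition state, the atoms to look at remain C9 with C8 and O3 with C5. 74% into the stretch of the path in which the bonds change, the electronic energy at B3LYP-D3(BJ)/def2-SVP in the gas phase stands at 11.5 kcal/mol below the complex of the two partners; C9-C8 is 1.77 Å long (bond order 0.88), O3-C5 is 1.78 Å long (0.80). The point at 74% of that stretch is not the path's end: its energy stands 48.9 kcal/mol above the minimum at the product end of the path. The step as a whole carries a -60.4 kcal/mol reaction energy in electronic energy between the minima at the two ends of the path at B3LYP-D3(BJ)/def2-SVP in the gas phase. A basis as small as def2-SVP describes oxidised sulfur poorly. With the geometries unchanged, a better level, ωB97M-V/def2-TZVP, gives this step a reaction energy of -50.0 kcal/mol.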